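`C1NC[C:5]1=[N:6][OH:3]`

Two bonds carry this step: O3-H3 breaks and N6-H3 forms. The hydrogen H3 leaves the oxygen O3 and lands on the neighbouring nitrogen N6, an atom directly bonded to the one it leaves.

What does the rest of the molecule look like? The reactant `C1NC[C:5]1=[N:6][OH:3]` has a ring of four atoms, three carbons and one nitrogen, and the ring carbon C5 holds N6 outside the ring through a double bond. N6 in turn holds O3, and O3 holds H3.

What is drawn on the other side? In the product `C1NC[C+:5]1[NH:6][O-:3]` the ring is untouched. The former H3 now stands on N6, O3 bears a formal negative charge and C5 a formal positive charge. N6-C5 drops to a single bond in the drawing.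

How high is the saddle point between these two minima? Before any value is named, the convention: energies are given in electronic energy at B3LYP-D3(BJ)/def2-SVP in the gas phase, unless something else is named, and a barrier is counted from the minimum at the reactant end of the path. The search for the saddle point and for the minima on both sides was done at B3LYP-D3(BJ)/def2-SVP, and there the calculation finds a barrier in electronic energy above the minimum at the reactant end of the path at B3LYP-D3(BJ)/def2-SVP in the gas phase that comes to 56.6 kcal/mol. How do the two ends of the path stand to each other? The optimised minima yield an 11.7 kcal/mol reaction energy in electronic energy between the minima at the two ends of the path at B3LYP-D3(BJ)/def2-SVP in the gas phase.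

What does the dispersion term contribute to this barrier? With that term left out, the single points show a barrier in electronic energy above the minimum at the reactant end of the path at B3LYP/def2-SVP//B3LYP-D3(BJ)/def2-SVP in the gas phase that comes to 56.5 kcal/mol. As for the difference, at B3LYP-D3(BJ)/def2-SVP, in electronic energy, the D3(BJ) dispersion term moves the barrier, counted from the minimum at the reactant end of the path, by 0.1 kcal/mol, which counts as about the same. For the two ends of the path, this level has an 11.8 kcal/mol reaction energy in electronic energy between the minima at the two ends of the path at B3LYP/def2-SVP//B3LYP-D3(BJ)/def2-SVP in the gas phase.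

What does M06-2X/def2-TZVP make of the same structures? Its single points yield a barrier in electronic energy above the minimum at the reactant end of the path at M06-2X/def2-TZVP//B3LYP-D3(BJ)/def2-SVP in the gas phase that comes to 58.6 kcal/mol. In comparison, set against B3LYP-D3(BJ)/def2-SVP, M06-2X/def2-TZVP//B3LYP-D3(BJ)/def2-SVP raises the barrier, counted from the minimum at the reactant end of the path, by 1.9 kcal/mol, both in electronic energy in the gas phase. Between the minima this level places a 15.3 kcal/mol reaction energy in electronic energy between the minima at the two ends of the path at M06-2X/def2-TZVP//B3LYP-D3(BJ)/def2-SVP in the gas phase.

What remains is ωB97M-V/def2-TZVP. Here the hydrogen transfer comes with a barrier in electronic energy above the minimum at the reactant end of the path at ωB97M-V/def2-TZVP//B3LYP-D3(BJ)/def2-SVP in the gas phase that comes to 58.4 kcal/mol. Between reactant and product stands a 15.7 kcal/mol reaction energy in electronic energy between the minima at the two ends of the path at ωB97M-V/def2-TZVP//B3LYP-D3(BJ)/def2-SVP in the gas phase. And the shift of the barrier against the level of the geometry? Set against B3LYP-D3(BJ)/def2-SVP, ωB97M-V/def2-TZVP//B3LYP-D3(BJ)/def2-SVP raises the barrier, counted from the minimum at the reactant end of the path, by 1.8 kcal/mol, both in electronic energy in the gas phase.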